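How much can one group do to a ring closure when it sits one atom away from the new bond? Start with the isopropoxy member: `CC(C)O[C:4](=[CH2:2])[N-:5][N+:7]#[C:6]c1ccccc1>>CC(C)O[C:4]1=[N:5][N:7]=[C:6](c2ccccc2)[CH2:2]1`. Read it along the chain. C2 is a methylene end, double-bonded to C4. C4 carries the isopropoxy group and is bonded to N5, which bears the negative charge. N5 is bonded to N7, which bears the positive charge, and N7 is triply bonded to C6, which carries the phenyl ring.

Now the difluoromethyl member: `FC(F)[C:4](=[CH2:2])[N-:5][N+:7]#[C:6]c1ccccc1>>FC(F)[C:4]1=[N:5][N:7]=[C:6](c2ccccc2)[CH2:2]1`. The chain is the same, and the difluoromethyl group stands on C4 in place of the isopropoxy group.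

What has to happen? C2 and C6 are the two ends of the chain, and C6-C2 forms. The product is a five-membered ring. In the same step, N7-C6 drops to a double bond, C4-C2 drops to a single bond and N5-C4 rises to a double bond. So the varied group sits on an atom whose two chain bonds both change, right next to C2, one end of the new bond.

That leaves you three things to ask. Does the group move the barrier? Does it move the transition state along the path? Does it change where the step ends?

Take the barrier. A word on the energies: barriers are counted from the reactant at its lowest located minimum; unless something else is named they are given in electronic energy, in the gas phase, at ωB97M-V/def2-TZVP//B3LYP-D3(BJ)/def2-SVP. In the calculation, from the difluoromethyl member to the isopropoxy member the barrier in electronic energy above the reactant at its lowest located minimum at ωB97M-V/def2-TZVP//B3LYP-D3(BJ)/def2-SVP in the gas phase goes down by 2.2 kcal/mol, from 13.9 kcal/mol to 11.7 kcal/mol.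

Now look inside each transition state. For the bonds, the bond orders are of Wiberg's kind, in the IAO basis, at B3LYP-D3(BJ)/def2-SVP. The group stands on C4, and C4 is bonded to C2. The next bond to ask about is C6-C2. How far has it come at each saddle point? The share of its change in bond order that C6-C2 has made at the transition state of the difluoromethyl member, 28%, and that at the transition state of the isopropoxy member, 24%, are about the same. And where do the two saddle points stand on the path? The transition state is early in both members.

Turn to the end of the path. You have two products: `CC(C)O[C:4]1=[N:5][N:7]=[C:6](c2ccccc2)[CH2:2]1` for the isopropoxy member and `FC(F)[C:4]1=[N:5][N:7]=[C:6](c2ccccc2)[CH2:2]1` for the difluoromethyl member. Both carry the phenyl ring on C6 and their varied group on C4. Where does each step end in energy? In the computed energies, the reaction energy in electronic energy between the separate, relaxed molecules of the two sides at ωB97M-V/def2-TZVP//B3LYP-D3(BJ)/def2-SVP in the gas phase for the difluoromethyl member, -50.5 kcal/mol, is higher than that for the isopropoxy member, -56.1 kcal/mol.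

Last, you can judge for yourself how far the effect on the barrier hangs on the method, by setting the first pair of barriers beside a second pair. In the geometry calculation, the barrier in electronic energy above the reactant at its lowest located minimum at B3LYP-D3(BJ)/def2-SVP in the gas phase for the difluoromethyl member, 18.2 kcal/mol, is higher than that for the isopropoxy member, 14.6 kcal/mol.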